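`C[BH-:3](C)[N+:5](C(F)(F)F)=[C:4](C)C`

How does this step run, bond by bond, and how high is its barrier?

Start with the bonds H3-C4 and B3-H3, and with the reaction as drawn: `C[BH-:3](C)[N+:5](C(F)(F)F)=[C:4](C)C>>C[B:3](C)[N:5](C(F)(F)F)[CH:4](C)C`. H3-C4 forms and B3-H3 breaks. As drawn, from left to right, this step is a hydride shift from boron to carbon in the Lewis adduct of a borane and an imine. The step starts from the Lewis adduct of the borane and the imine, and the B-N bond stays; the saddle point and the path are computed here for that adduct alone, in the gas phase.

Now read the left side atom by atom. B3 carries two methyl groups and H3, is bonded to N5, and bears the formal negative charge. N5 bears the formal positive charge, carries a trifluoromethyl group and is double-bonded to C4, and C4 carries two methyl groups. On the right side B3 carries no formal charge, and C4-N5 drops to a single bond. B3 and C4 are both bonded to N5, so H3 passes between two neighbours of one nitrogen atom.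

That leaves several questions open. How far apart are H3 and C4 at the transition state? How much of each change has happened there? Does the path pass through any intermediate? What does the trip cost, and where does it end?

Begin with the distances. The path opens with a B3-H3 distance of 1.22 Å at the reactant end of the path and closes with an H3-C4 distance of 1.09 Å at the product end of the path. The optimised structure between them has H3-C4 at 2.02 Å and B3-H3 at 1.26 Å at the transition state.

To turn distances into progress, one definition is needed: by bond order is meant the Wiberg bond order in the IAO basis, by charge the IAO charge, at B3LYP-D3(BJ)/def2-SVP. With that in hand, H3-C4 has made 9% of its change in bond order at the transition state, and B3-H3 has made 14% of its change in bond order. The two forming and breaking bonds have made 12% of their change in bond order on average. And B3-N5 and C4-N5? The same structure has C4-N5 with a bond order of 1.39 and B3-N5 with a bond order of 0.60.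

Where does this place the transition state between reactant and product, and how many stages does the path have? The transition state is early, and the path runs in one stage.

What happens to the charge on the three reacting atoms? H3 goes from -0.06 e on H3 at the reactant end of the path to -0.03 e on H3 at the transition state. C4, where H3 arrives, goes from 0.27 e on C4 at the reactant end of the path to 0.34 e on C4 at the transition state. B3 goes from -0.01 e on B3 at the reactant end of the path to 0.06 e on B3 at the transition state.

Now the energy. For what follows, the level is ωB97M-V/def2-TZVP//B3LYP-D3(BJ)/def2-SVP in the gas phase, the energies are given in electronic energy and a barrier is counted from the minimum at the reactant end of the path, unless something else is named. For the climb the calculation gives a barrier that comes to 15.5 kcal/mol in electronic energy above the minimum at the reactant end of the path at ωB97M-V/def2-TZVP//B3LYP-D3(BJ)/def2-SVP in the gas phase. The step ends with a reaction energy that comes to -40.7 kcal/mol in electronic energy between the minima at the two ends of the path at ωB97M-V/def2-TZVP//B3LYP-D3(BJ)/def2-SVP in the gas phase.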